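How far does one barrier move when five side chains trade places at a single position, and which distance at the transition state moves beside it?

Let us put the cyclobutyl member on the board: `[BH3-:3][NH3+:9].C/[N:1]=[CH:7]/CC1CCC1>>[BH2:3][NH2:9].C[NH:1][CH2:7]CC1CCC1`. On the left stand `[BH3-:3][NH3+:9]`, with boron B3 bonded to nitrogen N9, and `C/[N:1]=[CH:7]/CC1CCC1`, with its double bond between C7 and N1. On the right we read off `[BH2:3][NH2:9]` and `C[NH:1][CH2:7]CC1CCC1`. Walk the hydrogens across with a finger. H9 starts on N9 and ends on N1; H3 starts on B3 and ends on C7. So two bonds form, H9-N1 and H3-C7, and two break, H9-N9 and B3-H3, while C7-N1 drops to a single bond. All five members share this set of changes, and the boron partner stays the same throughout.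

What differs? In each member C7 bears a methylene, and that methylene bears the group that varies. The group stands two bonds away from C7, and all its atoms lie outside the set that trades hydrogens. Here are the other four partners: the difluoromethyl member `C/N=C/CC(F)F`, the acetoxymethyl member `C/N=C/CCOC(C)=O`, the dimethoxymethyl member `C/N=C/CC(OC)OC` and the 1,3-dioxolan-2-yl member `C/N=C/CC1OCCO1`.

We can sort them by what the carbon attached to that methylene carries. In the dimethoxymethyl and 1,3-dioxolan-2-yl members this carbon bears two oxygens, in an open chain in the one and in a five-membered ring in the other. In the acetoxymethyl member it bears one oxygen, that of the ester group. In the difluoromethyl member it bears two fluorines. In the cyclobutyl member it bears neither oxygen nor fluorine and belongs to a four-membered ring of carbons.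

How high is the climb for each of them? What follows is electronic energy at ωB97M-V/def2-TZVP on geometries from B3LYP-D3(BJ)/def2-SVP in the gas phase wherever nothing else is named, with each barrier counted from the separated molecules. We begin with the two members that stand apart from the oxygen groups: the barrier in electronic energy above the separated molecules at ωB97M-V/def2-TZVP//B3LYP-D3(BJ)/def2-SVP in the gas phase for the cyclobutyl member, 11.6 kcal/mol, and that for the difluoromethyl member, 12.2 kcal/mol, are about the same. Two of the oxygen-bearing members go on the board next: the barrier in electronic energy above the separated molecules at ωB97M-V/def2-TZVP//B3LYP-D3(BJ)/def2-SVP in the gas phase for the acetoxymethyl member, 11.3 kcal/mol, and that for the dimethoxymethyl member, 11.1 kcal/mol, are about the same. The remaining member has a barrier for the 1,3-dioxolan-2-yl member of 11.0 kcal/mol in electronic energy above the separated molecules at ωB97M-V/def2-TZVP//B3LYP-D3(BJ)/def2-SVP in the gas phase. Across the set, the calculation finds a range of 1.2 kcal/mol between the lowest and the highest value of the barrier in electronic energy above the separated molecules at ωB97M-V/def2-TZVP//B3LYP-D3(BJ)/def2-SVP in the gas phase in the series.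

Which other quantity changes from member to member? Let us take one distance, the gap that H3 still has to close at the saddle point. In rising order of the length of H3-C7 at the transition state: the difluoromethyl member, 1.47 Å, and the 1,3-dioxolan-2-yl member, 1.49 Å, about the same; the dimethoxymethyl member, 1.53 Å; the acetoxymethyl member, 1.58 Å; the cyclobutyl member, 1.64 Å.

How far have the bonds come at that point? Bond orders are Wiberg bond orders in the IAO basis, at B3LYP-D3(BJ)/def2-SVP. The transition state is early in all five members.

Now we look inside single members, beginning with the cyclobutyl one and the two bonds at H3. There, H3-C7 has covered 28% of the way to its product bond order at the transition state of the cyclobutyl member, and B3-H3 has covered 32% of the way to its product bond order. B3-H3 and H3-C7 are about equally far along at the transition state of the cyclobutyl member. The pair at H9 goes beside it: at the transition state of the cyclobutyl member, H9-N9 and H9-N1 are about equally far along.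

The same two bonds at H3 come next for the difluoromethyl member, where H3-C7 has covered 40% of the way to its product bond order at the transition state of the difluoromethyl member, and B3-H3 has covered 43% of the way to its product bond order. B3-H3 and H3-C7 are about equally far along at the transition state of the difluoromethyl member.

What of all four bonds in the dimethoxymethyl member? At the transition state of the dimethoxymethyl member, H9-N1, H3-C7, H9-N9 and B3-H3 are about equally far along.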